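One cyclic enaminone, `C[C:6]1=[C:2]([NH2:4])[CH2:9][CH2:7][C:3]1=O`, is the reactant of two ring contractions, and the fork lies in which methylene group changes its partner. The five-membered ring holds the double bond C2-C6, with the amino group on C2 and a methyl group on C6, and the carbonyl carbon next to C6. Two methylene groups complete the ring, one bonded to the carbonyl carbon and one bonded to C2.

Channel 2 is written `C[C:6]1=[C:2](N)C[CH2:7][C:3]1=O>>C[C:6](=[C:3]=O)[C:2]1(N)C[CH2:7]1`. Here the methylene carbon C7 sits beside the carbonyl carbon C3. C7-C3 breaks and C7-C2 forms, so a three-membered ring closes at C2. C2-C6 drops to a single bond and C3-C6 rises to a double bond. The product `C[C:6](=[C:3]=O)[C:2]1(N)C[CH2:7]1` is a ketene that carries an aminocyclopropyl group. The reacting atoms C2, C6, C3 and C7 form a ring of four atoms at the saddle point.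

Channel 1 is written `C[C:6]1=[C:2]([NH2:4])[CH2:9]CC1=O>>C[C:6]1([C-:2]=[NH2+:4])C(=O)C[CH2:9]1`. Here the other methylene carbon, C9, is the one that changes its partner. C9-C2 breaks and C9-C6 forms, so the ring of the product has four members. C2-C6 drops to a single bond, and C2-N4 rises to a double bond. The product `C[C:6]1([C-:2]=[NH2+:4])[CH2:9]CC1=O` is drawn with a negative formal charge on C2 and a positive one on N4. Of the labelled atoms, C9, C2 and C6 form a ring at the saddle point, and C2-N4 lies outside it.

Three questions are open. How far has each forming and breaking bond come at its saddle point? Where does each saddle point lie between its two sides? How high is each barrier?

On the measure of bond change, bond orders are Wiberg bond orders in the IAO basis, at B3LYP-D3(BJ)/def2-SVP on the data set's geometries. For the methylene shift at the carbonyl side, C7-C2 stands at 48% of its change in bond order at the transition state of channel 2, and C7-C3 stands at 71% of its change in bond order. Set side by side, at the transition state of channel 2, C7-C3 is further along than C7-C2. For the shift of the other methylene carbon, C9-C6 stands at 55% of its change in bond order at the transition state of channel 1, and C9-C2 stands at 67% of its change in bond order.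

Now the energies: energies are given in electronic energy at B3LYP-D3/TZVP in the gas phase, unless something else is named, and a barrier is counted from the reactant as the data set optimised it on its own. The energies are the RGD1 data set's own, at B3LYP-D3/TZVP; the set assigned each saddle point to its reaction with a trained classifier and reports no path followed from any of them at a DFT level; bond orders and charges are ours, at B3LYP-D3(BJ)/def2-SVP on the data set's geometries. For the two product sides, the reaction energy in electronic energy at B3LYP-D3/TZVP in the gas phase (between the molecules of the two sides, each as the data set optimised it on its own) on channel 1, 68.2 kcal/mol, is higher than that on channel 2, 49.1 kcal/mol. For the barriers, from channel 1 to channel 2 the barrier in electronic energy at B3LYP-D3/TZVP in the gas phase (above the reactant as the data set optimised it on its own) goes down by 14.2 kcal/mol, from 89.7 kcal/mol to 75.5 kcal/mol. The verdict of the calculation is that channel 2 has the lower barrier of the two channels told here.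

What sets the two saddle points apart? On the mean change of the bonds, the mean share of their change in bond order that the two forming and breaking bonds have made at the transition state of channel 1, 61%, and that at the transition state of channel 2, 59%, are about the same. On how evenly the bonds share that change, the synchronicity at the transition state of channel 1, 0.90, is larger than that at the transition state of channel 2, 0.80. On position, the transition state of channel 2 is central, and the transition state of channel 1 is late.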